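`[H]/N=[CH:3]/[C:4](O)=[CH:5]\O`

The bonds to be made and broken, C5-H3 and C3-H3, belong to the reaction `[H]/N=[CH:3]/[C:4](O)=[CH:5]\O>>N=[C:3]=[C:4](O)[CH2:5]O`. The bonds that change in this step: a carbon-hydrogen bond forms, a carbon-hydrogen bond breaks, a carbon-carbon single bond becomes a double bond and a carbon-carbon double bond becomes a single bond; the members of its class, steps that start from one molecule, drawn from a public data set and recomputed here, share this pattern. The sorting looks at the changing bonds and at which of them share an atom, at nothing beyond in the molecule; the members hold up to 8 non-hydrogen atoms. The reactant is an open chain of three carbon atoms, C3, C4 and C5, with a nitrogen at the C3 end. That nitrogen carries one hydrogen and is joined to C3 by a double bond. Besides the nitrogen and C4, the only partner of C3 is the hydrogen H3. C4 bears a hydroxyl group and is joined to C5 by a double bond, and C5 bears a hydroxyl group and one hydrogen. C3 and C5 are both bonded to C4, so H3 is attached to one end of the carbon chain in the reactant and to the other end in the product. In the same step, the C3-H3 bond breaks, the C5-H3 bond forms, C4-C3 rises to a double bond and C4-C5 drops to a single bond. At the saddle point, C3, C4, C5 and H3 form a ring of four atoms. The product is a ketenimine: C3 bears no hydrogen and stands between two double bonds, one to the nitrogen and one to C4, which bears its hydroxyl group, while C5 is a saturated carbon bearing two hydrogens and a hydroxyl group. The two barriers told here count from the minimum at the reactant end of the path; in this class one molecule passes through the saddle point; all at B3LYP-D3(BJ)/def2-SVP in the gas phase, the geometries and harmonic frequencies too. No vibration is ever at rest; what all of them keep at absolute zero is the zero-point energy, and its change enters the barrier. This step's barrier: 81.9 kcal/mol in electronic energy, 77.8 kcal/mol with zero-point energy; the correction is -4.1 kcal/mol. Among 194 steps of this class the correction runs from -4.6 kcal/mol to -3.4 kcal/mol in four cases of five, with -4.1 kcal/mol as its median; the step told here lies inside that range. An estimate for a further step of the class: its electronic barrier with 4.1 kcal/mol taken off, give or take 0.7 kcal/mol; at least four counted steps in five bear that out. Applied here the rule yields 77.8 kcal/mol, the calculation 77.8 kcal/mol; that leaves 0.0 kcal/mol, which is inside the margin.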